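`C[CH:4]=[C:3]=O.C[Si](C)(C)CC[CH:2]=[O:6]`

Start with the bonds: C4-C2 forms, joining the end carbon of the ketene to the aldehyde carbon; C3-O6 forms, joining the central ketene carbon to the aldehyde oxygen; and in the same step C4-C3 drops to a single bond and C2-O6 drops to a single bond. Written out, the reaction is `C[CH:4]=[C:3]=O.C[Si](C)(C)CC[CH:2]=[O:6]>>C[Si](C)(C)CC[C@@H:2]1[C@H:4](C)[C:3](=O)[O:6]1`.

One partner is methylketene, `C[CH:4]=[C:3]=O`. C4 is its end carbon and carries a methyl group and one hydrogen. C3 is its central carbon, and it also carries an unlabelled oxygen that takes part in none of the bond changes.

The other partner is an aldehyde, `C[Si](C)(C)CC[CH:2]=[O:6]`. C2 is its formyl carbon, with O6 doubly bonded to it and one hydrogen on it. The rest of the molecule is a chain on C2: a methylene group, a second methylene group, then a trimethylsilyl group.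

The product is a beta-lactone, `C[Si](C)(C)CC[C@@H:2]1[C@H:4](C)[C:3](=O)[O:6]1`. Its ring is made of four atoms, three carbons and one oxygen. Going round the ring from O6, the atoms are C2, C4 and C3, and then O6 again. C3 is now the lactone carbonyl carbon, and the oxygen it brought from the ketene stands outside the ring as the carbonyl oxygen. C4 keeps its methyl group and its hydrogen. C2 keeps its hydrogen and the whole silyl chain, which hangs off the ring intact. The methyl group and the silyl chain therefore end up on neighbouring ring carbons. C2 and C4 are the two stereocentres of the product, and the drawing gives each a fixed configuration. Every atom of both partners ends up in this one molecule.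

For this reaction's class there is a card, counted over 33 reactions that we computed ourselves; as drawn, each is a [2+2] cycloaddition of a ketene with a carbonyl compound to a beta-lactone, and each has a path that joins its two ends; all of them pair a monosubstituted ketene with an aliphatic aldehyde, come from parent structures in which the group on the ketene's end carbon and the group on the methylene carbon beside the formyl group are varied, pair no halogen on the ketene's end carbon with a group bound through O, N, S or Se on that methylene carbon, and have 12 to 15 non-hydrogen atoms in all; the card was counted without this reaction, of which the same holds. A barrier counts from the separated molecules; all energies are electronic, at ωB97M-V/def2-TZVP//B3LYP-D3(BJ)/def2-SVP in the gas phase. The card's barriers have a median of 19.9 kcal/mol, which is the card's estimate for this reaction; eight of ten lie between 12.9 kcal/mol and 23.4 kcal/mol. The card's test on itself: each member is left out in turn and given the median of the others; the mean absolute error is 4.0 kcal/mol, and 30% of the estimates lie within two kcal/mol. This reaction's calculated barrier is 22.9 kcal/mol. That lies inside the span of the card's middle eight tenths. At 3.0 kcal/mol too low, the estimate's miss is smaller than the card's mean error of 4.0 kcal/mol. At the saddle point, for C4-C2 eight of ten of the card's reactions have 2.22 Å to 2.47 Å; their median, the estimate, is 2.37 Å, and the calculation gives 2.35 Å, 0.02 Å from it; for C3-O6 eight of ten of the card's reactions have 1.67 Å to 1.90 Å; their median, the estimate, is 1.75 Å, and the calculation gives 1.78 Å, 0.03 Å from it. C4-C2 is the longer of the two forming bonds in the card's estimate and in the calculation alike. Judged by how far the bond changes have come, the transition state is early.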